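`C=C/[CH:7]=[N+:3](/C)[O-:8].C1CC1[C:5]#[CH:2]>>C=C[C@H:7]1[N:3](C)[O:8][C:5](C2CC2)=[CH:2]1`

`C=C/[CH:7]=[N+:3](/C)[O-:8].CO[C:5]#[CH:2]>>C=C[C@H:7]1[N:3](C)[O:8][C:5](OC)=[CH:2]1`

Taken from left to right as drawn, each of the two reactions is a 1,3-dipolar cycloaddition of a nitrone to an alkyne.

One group separates the two reactions: the cyclopropyl member has a cyclopropyl group on C5 where the methoxy member has a methoxy group. Two molecules stand on the left-hand side of each reaction. One is the same nitrone in both members: N3 carries a positive charge, a methyl group and a double bond to C7, O8 carries a negative charge, and C7 bears a vinyl group. The other is an alkyne with the triple bond C2-C5, a hydrogen on C2 and the changed group on C5. One molecule stands on the right-hand side: a five-membered ring running from C7 through N3, O8, C5 and C2 back to C7, with no formal charges. Two new bonds are there in both members: C7-C2 forms and O8-C5 forms. C7-N3 drops to a single bond, and C2-C5 is a double bond on the right-hand side where the left-hand side has a triple bond. On both sides the changed group sits on C5, an atom whose bonds change: attached by a ring carbon in the cyclopropyl member, by its oxygen in the methoxy member.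

The reaction energies compared are electronic ones, from the single level B3LYP-D3(BJ)/def2-SVP; the four numbers rest on the structures optimised in the gas phase; reaction energies are ranked with their signs, the more negative being the lower, and not ranked at 1.0 kcal/mol or less apart; either member's reaction energy is a difference between the separate, relaxed molecules of the two sides: right-hand side less left-hand side.

Taken in the gas phase, the reaction energy is -42.8 kcal/mol in the cyclopropyl member's case and -51.5 kcal/mol in the methoxy member's: a difference of 8.7 kcal/mol, and the methoxy member lies lower.

The reaction energies in a conductor-like polarizable continuum model of toluene are -39.9 kcal/mol (the cyclopropyl member) and -48.1 kcal/mol (the methoxy member); the two differ by 8.2 kcal/mol, with the methoxy member the lower.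

Run the methoxy member's reaction forwards and the cyclopropyl member's backwards, on paper: the energy of that exchange is the methoxy member's reaction energy less the cyclopropyl member's.

The cyclopropyl member's reaction energy shifts by +2.9 kcal/mol between the gas phase and the conductor-like model of toluene; the methoxy member's shifts by +3.4 kcal/mol; the difference reads -8.7 kcal/mol in the gas phase and -8.2 kcal/mol in the conductor-like model of toluene and so changes by 0.5 kcal/mol.

From 461 reactions of this class 482 pairs were formed and counted: the median shift of a reaction energy is 2.9 kcal/mol in size, the median change of a difference 0.2 kcal/mol; eight in ten differences change by 0.5 kcal/mol or less; 315 pairs can be ranked in the gas phase, and in the conductor-like model of toluene the ranking is unchanged in 299, reversed in none and lost, as too close, in 16; this pair is one of the pairs counted for the class.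

On a further pair from this class, no correction is applied: the difference in the gas phase is taken over in the conductor-like model of toluene, and eight times out of ten that misses by 0.5 kcal/mol or less; the lower member stays the lower in 299 of 315 pairs that can be ranked; for a single reaction energy the median shift is 2.9 kcal/mol: at least twice a difference's 0.2 kcal/mol; the counts compare one setting with the other and give no verdict on the continuum model.

This pair: a change of 0.5 kcal/mol in the difference, within the 0.5 kcal/mol that covers eight pairs in ten; the ranking is the same both times: the methoxy member lies lower in the gas phase and in the conductor-like model of toluene.

How often such an estimate holds was counted on some computed cases of the class; for further cases it may hold less often.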